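The forecaster could see two drawn structures and the list of bonds that change. It saw no energy, no distance and no bond order. The reactant is `CC(C)(C)[C:8](=O)[C:9]#[N:2]`, a ketone carbon C8 that carries a tert-butyl group on one side and a cyano group on the other. The product is `[C-:9]#[N+:2][C:8](=O)C(C)(C)C`, in which the same two-atom unit is attached the other way round. C8-C9 breaks and C8-N2 forms. C8, C9 and N2 are the only reacting atoms, so the transition state is a ring of three atoms.

What did the forecaster make of the climb? The forecaster reasoned that the carbonyl group at C8 should help the shift. It thought that the tert-butyl group should change little. The forecaster argued that the product, drawn with separated formal charges, should lie above the reactant, and that the barrier would have to exceed this difference by the cost of the bridged arrangement.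

Where did it place the saddle point? The forecaster inferred that a step of this kind should have its transition state on the product side. It expected the bond being made to be the shorter of the two there, and it expected the breaking bond to be stretched beyond it.

How long are the two bonds to C8? The breaking bond starts from a C8-C9 distance of 1.49 Å at the reactant end of the path, and the calculation gives a C8-C9 distance of 1.95 Å at the transition state. On this length, the forecast of 1.90 Å for C8-C9 is 0.05 Å shorter than the calculated value and counts as a hit.

The other bond is the one to nitrogen. The calculation gives a C8-N2 distance of 1.94 Å, and the path ends on a C8-N2 distance of 1.42 Å at the product end of the path. On this length, the blind forecast of 1.75 Å for C8-N2 at the transition state is 0.19 Å shorter than the calculated value.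

How high is the barrier? A word on conventions comes here: energies are given in electronic energy at M06-2X/def2-TZVP//B3LYP-D3(BJ)/def2-SVP in the gas phase, unless something else is named, and a barrier is counted from the minimum at the reactant end of the path. The saddle point has a single imaginary frequency of 463i cm-1. According to the calculation, on the geometries optimised at B3LYP-D3(BJ)/def2-SVP, the saddle point's and those of the minima on both sides, the barrier in electronic energy above the minimum at the reactant end of the path in the gas phase comes to 44.9 kcal/mol at B3LYP-D3(BJ)/def2-SVP, 39.8 kcal/mol at ωB97M-V/def2-TZVP and 40.3 kcal/mol at M06-2X/def2-TZVP. On the height of the climb, the blind forecast of 52.0 kcal/mol for the barrier in electronic energy above the minimum at the reactant end of the path at M06-2X/def2-TZVP//B3LYP-D3(BJ)/def2-SVP in the gas phase lies 11.7 kcal/mol over the calculated value. For the two minima the calculation gives a reaction energy in electronic energy between the minima at the two ends of the path at M06-2X/def2-TZVP//B3LYP-D3(BJ)/def2-SVP in the gas phase that comes to 10.8 kcal/mol.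

How far have the bonds come at the saddle point? For this question, charges are IAO charges and bond orders are Wiberg bond orders in the IAO basis, at B3LYP-D3(BJ)/def2-SVP. The calculation gives a bond order of 0.33 for C8-N2 at the transition state and a bond order of 0.38 for C8-C9. In terms of progress, C8-N2 has covered 32% of the way to its product bond order, and C8-C9 has covered 63% of the way to its product bond order. The bond inside the migrating unit, C9-N2, is drawn triple on both sides, and the calculation gives a bond order of 2.52 for C9-N2. On average the two forming and breaking bonds stand at 47% of their change in bond order. On the position of the saddle point along the path, the blind forecast that the transition state would be late does not hold: this is a central transition state.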